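Student's question: here is the step, `O=[N+]([O-])c1cccc([C:9]#[N+:4][O-:2])c1.C[C:5](F)=[CH2:8]>>C[C@:5]1(F)[C:9](c2cccc([N+](=O)[O-])c2)=[N:4][O:2][CH2:8]1`, so how high is its barrier, and how far have the new bonds come at its transition state?

Seeing only these structures, the forecaster pictured the atoms C9, N4 and O2 adding across the carbon-carbon double bond, with both new bonds forming in one transition state. Let us first put names to what that picture is about. As drawn, from left to right, this step is a 1,3-dipolar cycloaddition of a nitrile oxide to an alkene. Partner A is `O=[N+]([O-])c1cccc([C:9]#[N+:4][O-:2])c1`, which bears O2, N4 and C9, and partner B is `[CH2:8]=[C:5](C)F`, which bears C5 and C8.

Now read the drawing slowly, atom by atom. C9 carries the aryl ring with its nitro group. C5 carries a methyl group and the fluorine, and C8 is the methylene end of the alkene. Two bonds form, C9-C5 and O2-C8. C5-C8 drops to a single bond, and C9-N4 is drawn triple on the left and double on the right. The product ring has five atoms: C5, C9, N4, O2 and C8.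

With that in hand, follow the forecaster's reasoning from the substituents. The forecaster reasoned that the nitro group would pull electron density out of the dipole and would make C9 its more electrophilic end. The C9-C5 contact should therefore be the shorter of the two. The methyl group and the fluorine on C5 should push the two distances back toward one another. The forecaster expected both distances to stay long. For the barrier, the forecaster thought the nitro-bearing aryl ring would help and that the methyl and fluorine on C5 would hinder slightly. The forecaster expected that counting from the complex of the two partners would add to the barrier. Both bonds would still be far from their final lengths, so the forecaster judged the transition state to be central.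

Now we can open the calculation, and the two contacts are the natural place to begin. The optimised transition state has a C9-C5 distance of 2.20 Å at the transition state. The forecast of 2.22 Å for C9-C5 was 0.02 Å too long, which counts as a hit. Moving to the carbon-oxygen contact, the same structure has an O2-C8 distance of 2.25 Å. The forecast of 2.38 Å for O2-C8 was 0.13 Å too long, which counts as a hit. For scale, the ring at the close of the path has a C9-C5 distance of 1.52 Å at the product end of the path and an O2-C8 distance of 1.44 Å.

Lengths alone do not answer your second question, so we need a measure of bonding as well. The bond orders are of Wiberg's kind, in the IAO basis and the charges are IAO charges, at B3LYP-D3(BJ)/def2-SVP. The two new contacts carry a C9-C5 bond order of 0.31 at the transition state and an O2-C8 bond order of 0.26. Three bonds of the partners show a C9-N4 bond order of 2.03, a C5-C8 bond order of 1.57 and an N4-O2 bond order of 1.42. Expressed as progress, C9-C5 stands at 32% of its change in bond order, and O2-C8 stands at 28% of its change in bond order. The two forming bonds have made 30% of their change in bond order on average. The step also has a synchronicity of 0.93 at the transition state. So where on the path does this saddle point stand? The blind forecast that the transition state would be central does not hold: the transition state is early.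

Next, ask which way the electrons move as the partners meet. The gap from the HOMO of partner B to the LUMO of partner A at B3LYP-D3(BJ)/def2-SVP, 4.0 eV, is smaller than the gap from the HOMO of partner A to the LUMO of partner B at B3LYP-D3(BJ)/def2-SVP, 7.5 eV. At the saddle point, partner B has given up 0.05 e of charge at the transition state, and partner A has taken up 0.05 e of charge at the transition state.

That leaves the energy, which is the first half of your question, and we should fix the convention before any figure. Unless something else is named, an energy here is an electronic energy with zero-point energy at B3LYP-D3(BJ)/def2-TZVP on geometries from B3LYP-D3(BJ)/def2-SVP in the gas phase, and a barrier is counted from the complex of the two partners. Begin with what it costs to bend each molecule into shape. The electronic distortion energy of partner B at B3LYP-D3(BJ)/def2-SVP in the gas phase, 8.4 kcal/mol, is smaller than that of partner A, 22.1 kcal/mol. Against that cost stands an electronic interaction energy of -17.4 kcal/mol between the two distorted partners at the transition state at B3LYP-D3(BJ)/def2-SVP in the gas phase. For the step as a whole, the calculation has a -27.9 kcal/mol reaction energy in electronic energy with zero-point energy between the minima at the two ends of the path at B3LYP-D3(BJ)/def2-TZVP//B3LYP-D3(BJ)/def2-SVP in the gas phase.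

Two heights remain, and we take them one at a time. The first is a barrier in electronic energy above the separated molecules at B3LYP-D3(BJ)/def2-SVP in the gas phase that comes to 13.0 kcal/mol. The second is a barrier in electronic energy with zero-point energy above the complex of the two partners at B3LYP-D3(BJ)/def2-TZVP//B3LYP-D3(BJ)/def2-SVP in the gas phase that comes to 21.9 kcal/mol. The blind forecast of 13.5 kcal/mol for the barrier in electronic energy with zero-point energy above the complex of the two partners at B3LYP-D3(BJ)/def2-TZVP//B3LYP-D3(BJ)/def2-SVP in the gas phase was 8.4 kcal/mol too low. For steps of this kind the more reliable ωB97M-V/def2-TZVP puts the reaction energy about 12 kcal/mol lower than B3LYP-D3(BJ)/def2-TZVP does, which would make it about -40 kcal/mol with zero-point energy for this step.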